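`C[Si](C)(C)C[C@H:8]1[CH:2]=[CH:1][CH2:9][S@:3](=O)[O:5]1`

The forecaster thought first of the group on C8 in the drawn step `C[Si](C)(C)C[C@H:8]1[CH:2]=[CH:1][CH2:9][S@:3](=O)[O:5]1>>C[Si](C)(C)C/[CH:8]=[CH:2]/[CH:1]=[CH2:9].O=[S:3]=[O:5]`. The step drawn here, read from left to right, is a retro-hetero-Diels-Alder loss of sulfur dioxide from a sultine to a diene. The ring holds six atoms: C8, C2, C1, C9, S3 and O5. C8 carries the trimethylsilylmethyl group, and C9 is a methylene end bonded to S3. Two bonds break, C9-S3 and C8-O5, so S3 and O5 leave as sulfur dioxide. C9-C1 rises to a double bond, C2-C8 rises to a double bond, O5-S3 rises to a double bond and C1-C2 drops to a single bond.

The forecaster reasoned that positive charge should gather on C8 as C8-O5 stretched, and that the carbon-silicon bond of the substituent could stabilise that charge. C8-O5 should therefore be strongly stretched at the saddle point. The forecaster argued that C9-S3 should break in a less polarised manner. A carbon-sulfur bond was thought to be long and soft, and the forecaster expected it to stretch a great deal on the way to the saddle point. The forecaster assumed that a ring of this kind would open under mild heating, and that the silyl group would lower the barrier slightly. The forecaster reasoned that the electronic energy of the step would be uphill, and that the saddle point should therefore lie on the product side with both bonds past the midpoint of their breaking. The forecaster concluded that the transition state would be late.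

The optimised geometries come first. The sulfur end of the ring opens with C9-S3 at 1.90 Å at the reactant end of the path and arrives at the saddle point with C9-S3 at 2.18 Å at the transition state. On this carbon-sulfur distance, the forecast of 2.45 Å for C9-S3 came out 0.27 Å too long. The oxygen end of the ring has C8-O5 at 1.47 Å at the reactant end of the path and then C8-O5 at 2.02 Å at the transition state. The forecast of 2.10 Å for C8-O5 came out 0.08 Å too long, which counts as a hit.

Energies are the next question, and barriers are counted from the minimum at the reactant end of the path; unless something else is named they are given in electronic energy, in the gas phase, at ωB97M-V/def2-TZVP//B3LYP-D3(BJ)/def2-SVP. The two ends of the path are separated by a 4.8 kcal/mol reaction energy in electronic energy between the minima at the two ends of the path at ωB97M-V/def2-TZVP//B3LYP-D3(BJ)/def2-SVP in the gas phase. For the climb to the saddle point, the calculation finds a barrier in electronic energy above the minimum at the reactant end of the path at ωB97M-V/def2-TZVP//B3LYP-D3(BJ)/def2-SVP in the gas phase that comes to 19.8 kcal/mol. The blind forecast of 24.0 kcal/mol for the barrier in electronic energy above the minimum at the reactant end of the path at ωB97M-V/def2-TZVP//B3LYP-D3(BJ)/def2-SVP in the gas phase came out 4.2 kcal/mol too high. The path has a single stage.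

What remains is the state of the bonds at that saddle point, and by bond order is meant the Wiberg bond order in the IAO basis, by charge the IAO charge, at B3LYP-D3(BJ)/def2-SVP. Among the two bonds that break, the bond order of C9-S3 at the transition state, 0.50, is larger than that of C8-O5, 0.36. The carbon chain of the emerging diene shows C9-C1 with a bond order of 1.32 at the transition state, C2-C8 with a bond order of 1.31 and C1-C2 with a bond order of 1.53. In the departing sulfur unit the computed structure has O5-S3 with a bond order of 1.08. The oxygen of that unit carries a charge of -0.57 e on O5 at the reactant end of the path and then a charge of -0.71 e on O5 at the transition state, and its sulfur carries a charge of 1.24 e on S3 at the reactant end of the path and then a charge of 1.26 e on S3 at the transition state. In terms of progress, C9-S3 has covered 43% of the way to its product bond order, and C8-O5 has covered 59% of the way to its product bond order. The two breaking bonds have made 51% of their change in bond order on average, and the calculation assigns a synchronicity of 0.84 at the transition state. As to where the saddle point sits on the path, the blind forecast that the transition state would be late does not hold: the saddle point is central.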